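How does `O=C=CF` join `COC(C=O)OC` to give `COC(OC)[C@H]1OC(=O)[C@@H]1F`, and what happens to the bonds along the way?

Let us go slowly, and start with what the drawings show. In `O=[C:8]=[CH:5]F`, C8 is the central carbon of the chain: it has a double bond to its oxygen on one side and a double bond to C5 on the other. C5 carries the fluorine and one hydrogen. In `COC(OC)[CH:9]=[O:2]`, C9 is the aldehyde carbon, with a double bond to O2 and one hydrogen. Next to C9 sits a carbon that bears two methoxy groups.

Now look at the product. Its ring has four members, three carbons and one oxygen. Walking round it, you meet C9, C5, C8 and O2. The fluorine has stayed on C5, the carbon with the two methoxy groups has stayed on C9, and C8 has kept its double bond to its own oxygen. C5 and C9 each carry four different groups in the product as drawn.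

From this you can list the bonds involved. C5-C9 forms and C8-O2 forms, and each of these joins an atom of one reactant to an atom of the other. C5-C8 drops to a single bond, and C9-O2 drops to a single bond. All of this belongs to the same step.

That leaves several things open. Where along the path does the transition state lie? How high is it? Do C5-C9 and C8-O2 change together, or one after the other? How many stages does the path have?

To answer these, we need to say how the numbers are to be read. What follows is electronic energy at B3LYP-D3(BJ)/def2-SVP in the gas phase wherever nothing else is named, with each barrier counted from the complex of the two partners. Bond orders are Wiberg bond orders in the IAO basis and charges are IAO charges.

Now walk along the path from the reactant end. Near that end, put your eye on the two gaps between the molecules, the one from C5 to C9 and the one from C8 to O2. At 2% of the stretch of the path in which the bonds change the electronic energy at B3LYP-D3(BJ)/def2-SVP in the gas phase is 8.6 kcal/mol above the complex of the two partners, with C5-C9 at 2.76 Å (bond order 0.04), C8-O2 at 2.28 Å (0.09).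

Next, look for the top of the climb. The transition state lies at 28% of the stretch of the path in which the bonds change. Judged by how far the bond changes have come, the transition state is early. The calculation places the climb to this saddle point at a barrier of 15.3 kcal/mol in electronic energy above the complex of the two partners at B3LYP-D3(BJ)/def2-SVP in the gas phase. Beside that figure stands a barrier of 17.9 kcal/mol in electronic energy above the complex of the two partners at ωB97M-V/def2-TZVP//B3LYP-D3(BJ)/def2-SVP in the gas phase.

Now take the question about the two new bonds. For each one, look for the place on the stretch where its change reaches the midpoint. C5-C9 is half changed at 44% of the stretch of the path in which the bonds change. C8-O2 is half changed at 32% of that stretch.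

How many stages does the path pass through? The path has a single stage.

Then go on to the product end, and read the same two bonds again, the ones that close the ring. At 99% of the stretch of the path in which the bonds change the electronic energy at B3LYP-D3(BJ)/def2-SVP in the gas phase is 26.7 kcal/mol below the complex of the two partners, with C5-C9 at 1.61 Å (bond order 0.92), C8-O2 at 1.38 Å (0.98).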